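Two bonds have to be made in `O=C1CC[N+:6](=[CH2:2])[N-:9]1.C[C:8]#[C:3]c1cccnc1>>C[C:8]1=[C:3](c2cccnc2)[N:9]2C(=O)CC[N:6]2[CH2:2]1`: C2-C8 and N9-C3. C2 is the methylene end on the positively charged N6, and N9 is the negatively charged nitrogen beside the carbonyl group of the five-membered ring. C8 carries the methyl group and C3 carries the pyridine ring. C2-N6 drops to a single bond. C8-C3 is drawn triple on the left and double on the right. In the product, C2, N6, N9, C3 and C8 make up a new five-membered ring, and the formal charges of N6 and N9 are gone. The step drawn here, read from left to right, is a 1,3-dipolar cycloaddition of an azomethine imine to an alkyne. The saddle point and the minima on both sides were optimised at B3LYP-D3(BJ)/def2-SVP, and every other level named below is a single point on those geometries. How high is the barrier of this step at each level, how large is the reaction energy, and how far do these numbers differ from level to level?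

The level is B3LYP-D3(BJ)/def2-SVP in the gas phase, the energies are given in electronic energy and a barrier is counted from the separated molecules, unless something else is named. For the geometry's own level, the calculation arrives at a 5.3 kcal/mol barrier at B3LYP-D3(BJ)/def2-SVP in the gas phase, in electronic energy, above the separated molecules. With the dispersion term left off, the same structures carry a 15.3 kcal/mol barrier at B3LYP/def2-SVP//B3LYP-D3(BJ)/def2-SVP in the gas phase, in electronic energy, above the separated molecules. Keeping that term and exchanging the basis set brings a 4.5 kcal/mol barrier at B3LYP-D3(BJ)/6-31G(d)//B3LYP-D3(BJ)/def2-SVP in the gas phase, in electronic energy, above the separated molecules. Two other functionals then enter, on one shared basis set. The first of them yields a 10.8 kcal/mol barrier at ωB97M-V/def2-TZVP//B3LYP-D3(BJ)/def2-SVP in the gas phase, in electronic energy, above the separated molecules. The second yields a 12.6 kcal/mol barrier at ωB97X-D/def2-TZVP//B3LYP-D3(BJ)/def2-SVP in the gas phase, in electronic energy, above the separated molecules.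

Now the product side of the step, taken in the same sequence. The geometry's own level comes to a -57.4 kcal/mol reaction energy at B3LYP-D3(BJ)/def2-SVP in the gas phase, in electronic energy, between the separate, relaxed molecules of the two sides. Leaving off the dispersion term gives a -47.5 kcal/mol reaction energy at B3LYP/def2-SVP//B3LYP-D3(BJ)/def2-SVP in the gas phase, in electronic energy, between the separate, relaxed molecules of the two sides. The exchanged basis set gives a -56.6 kcal/mol reaction energy at B3LYP-D3(BJ)/6-31G(d)//B3LYP-D3(BJ)/def2-SVP in the gas phase, in electronic energy, between the separate, relaxed molecules of the two sides. The two other functionals give a -56.4 kcal/mol reaction energy at ωB97M-V/def2-TZVP//B3LYP-D3(BJ)/def2-SVP in the gas phase, in electronic energy, between the separate, relaxed molecules of the two sides and a -55.2 kcal/mol reaction energy at ωB97X-D/def2-TZVP//B3LYP-D3(BJ)/def2-SVP in the gas phase, in electronic energy, between the separate, relaxed molecules of the two sides.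

What separates each barrier from that of the geometry's own level? The dispersion term comes up again here: at B3LYP-D3(BJ)/def2-SVP, in electronic energy, the D3(BJ) dispersion term lowers the barrier, counted from the separated molecules, by 10.0 kcal/mol. For the exchanged basis set, set against B3LYP-D3(BJ)/def2-SVP, B3LYP-D3(BJ)/6-31G(d)//B3LYP-D3(BJ)/def2-SVP moves the barrier, counted from the separated molecules, by 0.8 kcal/mol: the two values count as about the same; both barriers are in electronic energy in the gas phase. The third single point stands as follows: set against B3LYP-D3(BJ)/def2-SVP, ωB97M-V/def2-TZVP//B3LYP-D3(BJ)/def2-SVP raises the barrier, counted from the separated molecules, by 5.5 kcal/mol; both barriers are in electronic energy in the gas phase. The series closes with the remaining functional: set against B3LYP-D3(BJ)/def2-SVP, ωB97X-D/def2-TZVP//B3LYP-D3(BJ)/def2-SVP raises the barrier, counted from the separated molecules, by 7.3 kcal/mol; both barriers are in electronic energy in the gas phase.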